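Let us start with what we have on the board: `CCC/[C:2](C)=[S+:7]/[O-:5].C[C:1]#[C:8]Br>>CCC[C@:2]1(C)[S:7][O:5][C:8](Br)=[C:1]1C`. In the molecule on the left, C2 carries a propyl group and a methyl group and is doubly bonded to S7. S7 carries O5, and the drawing puts a formal positive charge on S7 and a formal negative charge on O5. In the other molecule, C1 carries a methyl group, C8 carries a bromine, and a triple bond joins the two carbons.

Now for the right-hand side. Two bonds form, C2-C1 and O5-C8. C2-S7 drops to a single bond, and C1-C8 is drawn as a double bond in the product. C2, S7, O5, C8 and C1 now make up a five-membered ring, and C2 holds both the propyl group and the methyl group.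

As drawn, from left to right, this step is a 1,3-dipolar cycloaddition of a sulfine (a thiocarbonyl oxide) to an alkyne.

The saddle point and the minima on both sides were optimised at B3LYP-D3(BJ)/def2-SVP, and every other level we write up here is a single point on those geometries. At that saddle point, the reacting atoms form a ring of five atoms.

So we have three questions for the board. How high does the saddle point stand above the two molecules? What energy separates the two sides of the reaction? And how far do those numbers differ from level to level?

Let us fix the convention: what follows is electronic energy at B3LYP-D3(BJ)/def2-SVP in the gas phase wherever nothing else is named, with each barrier counted from the separated molecules. For the climb, the calculation finds a barrier in electronic energy above the separated molecules at B3LYP-D3(BJ)/def2-SVP in the gas phase that comes to 17.8 kcal/mol. Between the two molecules and the ring, we write down a reaction energy of -60.9 kcal/mol in electronic energy between the separate, relaxed molecules of the two sides at B3LYP-D3(BJ)/def2-SVP in the gas phase.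

On the same structures, the next entry on the board is a barrier in electronic energy above the separated molecules at B3LYP/6-31G(d)//B3LYP-D3(BJ)/def2-SVP in the gas phase that comes to 25.8 kcal/mol. Beside it we note a reaction energy of -51.1 kcal/mol in electronic energy between the separate, relaxed molecules of the two sides at B3LYP/6-31G(d)//B3LYP-D3(BJ)/def2-SVP in the gas phase. Let us mark the shift as well: going from B3LYP-D3(BJ)/def2-SVP to B3LYP/6-31G(d)//B3LYP-D3(BJ)/def2-SVP, in electronic energy in the gas phase, raises the barrier, counted from the separated molecules, by 8.0 kcal/mol.

Then we enter a barrier in electronic energy above the separated molecules at ωB97X-D/def2-SVP//B3LYP-D3(BJ)/def2-SVP in the gas phase that comes to 23.3 kcal/mol. The two sides of the reaction are separated by a reaction energy of -64.6 kcal/mol in electronic energy between the separate, relaxed molecules of the two sides at ωB97X-D/def2-SVP//B3LYP-D3(BJ)/def2-SVP in the gas phase. Going from B3LYP-D3(BJ)/def2-SVP to ωB97X-D/def2-SVP//B3LYP-D3(BJ)/def2-SVP, in electronic energy in the gas phase, raises the barrier, counted from the separated molecules, by 5.6 kcal/mol.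

The last column on our board holds a barrier in electronic energy above the separated molecules at ωB97X-D/def2-TZVP//B3LYP-D3(BJ)/def2-SVP in the gas phase that comes to 30.4 kcal/mol. Under it we write a reaction energy of -47.4 kcal/mol in electronic energy between the separate, relaxed molecules of the two sides at ωB97X-D/def2-TZVP//B3LYP-D3(BJ)/def2-SVP in the gas phase. Going from B3LYP-D3(BJ)/def2-SVP to ωB97X-D/def2-TZVP//B3LYP-D3(BJ)/def2-SVP, in electronic energy in the gas phase, raises the barrier, counted from the separated molecules, by 12.6 kcal/mol.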